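The bromo member is `O=[C:8]=[CH:9]Br.C1COC(C[CH:3]=[O:6])O1>>O=[C:8]1[C@@H:9](Br)[C@H:3](CC2OCCO2)[O:6]1`, and the fluoro member is `O=[C:8]=[CH:9]F.C1COC(C[CH:3]=[O:6])O1>>O=[C:8]1[C@H:9](F)[C@@H:3](CC2OCCO2)[O:6]1`. The pair shown is made of two reactions of a single class: from left to right as drawn, a [2+2] cycloaddition of a ketene with a carbonyl compound to a beta-lactone each time.

The aldehyde is the same in both reactions: its carbonyl carbon C3, double-bonded to O6, carries a methylene carbon that links it to a five-membered ring with two oxygen atoms. On the left-hand side, the bromo member and the fluoro member each pair this aldehyde with a ketene, in which C8 carries the ketene oxygen and is double-bonded to C9, while C9 carries one hydrogen and one halogen atom. The right-hand side of each reaction holds a single molecule, built on a four-membered ring. That ring consists of C8, C9, C3 and O6. Two bonds form, C9-C3 and C8-O6, and neither has a counterpart on the left-hand side. C9-C8 drops to a single bond. C3-O6 drops to a single bond. The one group that is changed is the halogen atom: bromine in the bromo member, fluorine in the fluoro member. On the left-hand side it sits on the ketene carbon C9. On the right-hand side it sits on C9 as a ring carbon, bonded to both C8 and C3. On each side, the halogen stands directly on an atom whose bonds change.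

Reactants and products keep the structures optimised at B3LYP-D3(BJ)/def2-SVP, at whichever level their energy is computed; a difference of 1.0 kcal/mol or less is too close to call; above that, the lower reaction energy is the more negative or less positive one; a reaction energy is, for both members, the difference between the separate, relaxed molecules of the two sides, left-hand side subtracted from right-hand side; the reaction energies compared are electronic ones, for the gas phase. For the reaction energy at B3LYP-D3(BJ)/def2-SVP the calculation returns -40.3 kcal/mol for the bromo member and -48.0 kcal/mol for the fluoro member, so that the fluoro member lies 7.7 kcal/mol lower. Taken at B3LYP-D3(BJ)/def2-TZVP, the reaction energy is -33.8 kcal/mol in the bromo member's case and -40.9 kcal/mol in the fluoro member's; the fluoro member's reaction energy is the lower of the two, by 7.1 kcal/mol. On paper, the fluoro member's reaction forwards and the bromo member's backwards add up to an exchange, whose energy is the fluoro member's reaction energy less the bromo member's. The bromo member's reaction energy shifts by +6.5 kcal/mol between B3LYP-D3(BJ)/def2-SVP and B3LYP-D3(BJ)/def2-TZVP; the fluoro member's shifts by +7.1 kcal/mol; with its sign, the difference is -7.7 kcal/mol before and -7.1 kcal/mol after the change, 0.6 kcal/mol apart. Within the class (461 counted pairs from 357 reactions), the median shift of a reaction energy is 6.2 kcal/mol in size, the median change of a difference 0.4 kcal/mol; eight in ten differences change by 1.1 kcal/mol or less; 393 pairs can be ranked at B3LYP-D3(BJ)/def2-SVP, and at B3LYP-D3(BJ)/def2-TZVP the ranking is unchanged in 382, reversed in none and lost, as too close, in 11; that count includes this pair. Looking ahead to the next pair of this class, estimate the difference at B3LYP-D3(BJ)/def2-TZVP by the one at B3LYP-D3(BJ)/def2-SVP; eight times out of ten the two lie within 1.1 kcal/mol; the lower member stays the lower in 382 of 393 pairs that can be ranked; for a single reaction energy the median shift is 6.2 kcal/mol, two times the difference's 0.4 kcal/mol or more; agreement between the two settings is counted; the accuracy of either level is a separate matter. This pair: a change of 0.6 kcal/mol in the difference, within the 1.1 kcal/mol that covers eight pairs in ten; at B3LYP-D3(BJ)/def2-SVP as at B3LYP-D3(BJ)/def2-TZVP, the lower reaction energy belongs to the fluoro member.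

How often such an estimate holds was counted on some computed cases of the class; for further cases it may hold less often.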